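`O=C(C(F)(F)F)[C:11]1=[CH:6][CH:5]=[CH:1][CH2:10][CH2:13]1.N#C/[CH:2]=[CH:12]\C#N`

Which bonds change between which atoms in this step, and how high is its barrier? A trifluoroacetyl group sits on C11, next to C13, and one cyano group sits on each of C2 and C12: `O=C(C(F)(F)F)[C:11]1=[CH:6][CH:5]=[CH:1][CH2:10][CH2:13]1.N#C/[CH:2]=[CH:12]\C#N>>O=C(C(F)(F)F)[c:11]1[cH:6][cH:5][cH:1][cH:10][cH:13]1.N#C[CH2:2][CH2:12]C#N`. As drawn, from left to right, this step is a transfer of two hydrogens from a dihydroarene to an alkene, drawn as one step.

The first molecule is built on a six-membered carbon ring. Its drawn double bonds are C11-C6 and C5-C1, joined through the single bond C6-C5, and together they make up a diene. The remaining two ring atoms, C10 and C13, are neighbours, and each bears two hydrogens: among these are H10 on C10 and H13 on C13. C13 is bonded to C11, the ring atom with the acyl group, and C10 is bonded to C1. C1, C5 and C6 bear one hydrogen each. The acyl group is a carbonyl carbon bonded to C11 and to a trifluoromethyl group. The second molecule has one carbon-carbon double bond, C2-C12, and each of these two atoms bears one hydrogen and one cyano group.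

Two bonds break, H10-C10 and C13-H13, and two form, H10-C2 and H13-C12. H10 passes from C10 to C2, and H13 passes from C13 to C12. C2-C12 drops to a single bond. In the ring, C10-C13, C10-C1, C13-C11 and C6-C5, all single as drawn in the reactant, gain double-bond character, while C11-C6 and C5-C1 give up double-bond character.

New on the product side are a benzene ring, with the trifluoroacetyl group on C11 and one hydrogen on each of the other five ring carbons, and a saturated chain in which C2 and C12 each bear two hydrogens and a cyano group.

B3LYP-D3(BJ)/def2-SVP for energies, geometries and harmonic frequencies alike, ideal gases at 298.15 K and 1 atm each; in this class two molecules meet at the saddle point, and barriers count from the separated molecules. Added here are the changes in zero-point energy and thermal enthalpy and the entropy term, which is minus the temperature times the change in entropy. 19.1 kcal/mol in electronic energy, 28.7 kcal/mol in free energy: a correction of +9.6 kcal/mol. Two molecules become one unit at the saddle point, so free motion turns into vibration: the entropy term alone comes to +13.4 kcal/mol. In the 33 reactions counted for this class the median correction is +8.8 kcal/mol, four in five from +8.5 kcal/mol to +9.8 kcal/mol; here it lies inside that range. For a further reaction of the class: its electronic barrier plus 8.8 kcal/mol, margin 1.0 kcal/mol: enough in at least four of five counted reactions. This reaction's own sum, 27.9 kcal/mol, misses the computed 28.7 kcal/mol by 0.8 kcal/mol: inside the margin. This step's electronic barrier is better taken from ωB97M-V/def2-TZVP, which on the same geometries gives 29.9 kcal/mol.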